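`C[O:9][C@:2]1(CC2CCC2)[N:7]=[N:3]1`

Note to self, start at the drawing. C2 carries a methoxy group through O9 and a cyclobutylmethyl group, and it is also bonded to N7 and N3, which are bonded to each other: `C[O:9][C@:2]1(CC2CCC2)[N:7]=[N:3]1>>C[O:9][C:2]CC1CCC1.[N:7]#[N:3]`. As drawn, from left to right, this step is a loss of dinitrogen from a diazirine to a carbene. The reactant `C[O:9][C:2]1(CC2CCC2)[N:7]=[N:3]1` holds two rings, one of three atoms and one of four. The three-atom ring is the diazirine, made up of C2, N7 and N3, with N7-N3 drawn as a double bond. The four-atom ring is a cyclobutane, all carbon, attached to a methylene carbon, and that methylene carbon is bonded to C2. On the left, C2 has four neighbours: O9, the methylene carbon, N7 and N3. Two bonds break, C2-N7 and C2-N3, and both belong to C2. On the right stand two separate molecules. One is the carbene `C[O:9][C:2]CC1CCC1`, where C2 has two neighbours, O9 and the methylene carbon, and carries no hydrogen. The other is dinitrogen `[N:7]#[N:3]`, made of N7 and N3, with N7-N3 drawn as a triple bond. No bond appears between atoms that were apart on the left. Both levels are run on one set of geometries, from B3LYP-D3(BJ)/def2-SVP; electronic energies in the gas phase are used throughout; a reaction energy is the difference between the separate, relaxed molecules of the two sides. From B3LYP-D3(BJ)/def2-SVP to B3LYP-D3(BJ)/def2-TZVP this step's reaction energy goes from 4.4 kcal/mol to -3.3 kcal/mol, a shift of -7.7 kcal/mol; the reaction energy's sign turns between the two levels. Within the class, over 107 counted steps, the shift has a median of -7.9 kcal/mol, eight of ten from -8.5 kcal/mol to -7.2 kcal/mol; among those counted, this step lies inside that span. Given a further step of the class, the class's rule gives its reaction energy at B3LYP-D3(BJ)/def2-TZVP as the one at B3LYP-D3(BJ)/def2-SVP less 7.9 kcal/mol, give or take 0.7 kcal/mol, as far as that span reaches from the median; the margin tells how well the one level can stand in for the other in this class, not how accurate either is. For this step the rule yields 4.4 kcal/mol less 7.9 kcal/mol, that is -3.5 kcal/mol; the value computed at B3LYP-D3(BJ)/def2-TZVP is -3.3 kcal/mol, 0.2 kcal/mol away, inside the margin.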